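Which bonds have to be made and broken, named by their atom labels, in `C[Se@:8](=[O:7])[C@:6](C)(Cc1cccnc1)[CH3:2]>>C[Se:8][OH:7].C[C:6](Cc1cccnc1)=[CH2:2]`? The step drawn here, read from left to right, is a selenoxide syn elimination. You need one new bond, H2-O7, and you lose two, H2-C2 and C6-Se8. What do you have on the left? A single molecule, `C[Se@](=O)C(C)(C)Cc1cccnc1`. Its selenium atom, Se8, carries a methyl group and a doubly bonded oxygen, O7, and it is tied to C6. Now look at C6: what does it carry? It has no hydrogen of its own. Besides Se8, it bears C2, a second methyl group and a methylene link to a pyridine ring. And where is H2 on this side? It is one of the three hydrogens on the methyl carbon C2, while O7 has no hydrogen at all. What do you find on the right? Two separate molecules. One is `C[Se:8][OH:7]`, the small selenium product, in which O7 holds the former H2 and has a single bond to Se8. The other is `[CH2:2]=[C:6](C)Cc1cccnc1`, an alkene that contains the pyridine ring. In it, C2-C6 rises to a double bond, and C2 has become a methylene end with two hydrogens.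

The two reaction energies told here are taken between the separate, relaxed molecules of the two sides, as the product side's energy less the reactant side's; in this class one molecule becomes two; energies, geometries and harmonic frequencies alike come from B3LYP-D3(BJ)/def2-SVP, gas phase; each species counts as an ideal gas at 1 atm, 298.15 K. In electronic energy the reaction energy is 4.8 kcal/mol, in free energy -11.3 kcal/mol: this step's correction comes to -16.1 kcal/mol. By itself the entropy term is -14.6 kcal/mol: each of the two products has translation and rotation of its own, where the one reactant had a single share; beside the entropy term stands -1.5 kcal/mol of zero-point energy and thermal enthalpy. Leaving the class aside and counting all 8,144 computed steps in which one molecule becomes two, none larger than 24 non-hydrogen atoms, the corrections have their median at -15.1 kcal/mol; -17.1 kcal/mol to -13.3 kcal/mol holds four in five; for a step whose class is not counted, that gives: electronic reaction energy less 15.1 kcal/mol, margin 2.0 kcal/mol. That margin comes from the steps counted, most of which lose a small molecule, and does not hold for every class: many steps that split a molecule take off about 18 kcal/mol. -15.1 kcal/mol is the median correction of 106 counted steps of this one class; four in five of them lie from -16.4 kcal/mol to -14.1 kcal/mol; this step lies inside that range. For a further step of the class: take 15.1 kcal/mol off its electronic reaction energy to obtain the one in free energy; margin 1.3 kcal/mol (how far that range reaches from its median); both margins are on the correction between the two kinds of energy, neither on the level's own error. For this step the count of molecules alone leads to -10.3 kcal/mol, the calculation to -11.3 kcal/mol: a gap of 1.0 kcal/mol, inside the count's margin of 2.0 kcal/mol. The class's rule, worked likewise: 4.8 kcal/mol less 15.1 kcal/mol gives -10.3 kcal/mol, 1.0 kcal/mol from the computed -11.3 kcal/mol, inside the class's margin of 1.3 kcal/mol; on this step neither rule is the closer.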